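Let us put two molecules on the board, `F/[CH:1]=[CH:7]/[CH:6]=[CH2:2]` and `COC(=O)[C:3](Br)=[CH2:9]`, the one pair from which all four of today's paths start. The diene runs C1, C7, C6, C2, with fluorine on C1 and a methylene end at C2. The second molecule has C3, which bears bromine and the ester group, joined to the methylene carbon C9. Two new carbon-carbon bonds have to form, and the ends can pair in two ways. In the ortho pairing C2-C9 and C1-C3 form, as in `F/[CH:1]=[CH:7]/[CH:6]=[CH2:2].COC(=O)[C:3](Br)=[CH2:9]>>COC(=O)[C@:3]1(Br)[C@@H:1](F)[CH:7]=[CH:6][CH2:2][CH2:9]1`. In the meta pairing C2-C3 and C1-C9 form, as in `F/[CH:1]=[CH:7]/[CH:6]=[CH2:2].COC(=O)[C:3](Br)=[CH2:9]>>COC(=O)[C@@:3]1(Br)[CH2:2][CH:6]=[CH:7][C@H:1](F)[CH2:9]1`. Either way C6-C7 rises to a double bond, C2-C6 drops to a single bond, C7-C1 drops to a single bond, and C3-C9 drops to a single bond. Each pairing then goes by two names, exo and endo, which gives us four paths. The exo ortho path ends at `COC(=O)[C@@]1(Br)CCC=C[C@@H]1F`, the endo ortho path at `COC(=O)[C@]1(Br)CCC=C[C@@H]1F`, the exo meta path at `COC(=O)[C@@]1(Br)CC=C[C@H](F)C1` and the endo meta path at `COC(=O)[C@@]1(Br)CC=C[C@@H](F)C1`. At all four transition states the reacting atoms form a ring of six atoms, with the diene s-cis.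

What is open? How long are the two new bonds at each transition state, how far has each come, and how high is each barrier? Before we talk about progress, a word on terms: by bond order is meant the Wiberg bond order in the IAO basis, at B3LYP-D3(BJ)/def2-SVP. For the energies, barriers are counted from the separated molecules; unless something else is named they are given in electronic energy, in the gas phase, at ωB97M-V/def2-TZVP//B3LYP-D3(BJ)/def2-SVP.

We begin with the exo ortho path. The optimised structure has lengths of 2.03 Å for C2-C9 and 2.58 Å for C1-C3 at the transition state of the exo ortho path. C2-C9 has covered 48% of the way to its product bond order, and C1-C3 has covered 20% of the way to its product bond order. The calculation gives this path a barrier of 16.4 kcal/mol in electronic energy above the separated molecules at ωB97M-V/def2-TZVP//B3LYP-D3(BJ)/def2-SVP in the gas phase on the exo ortho path.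

Now we keep the pairing and change the name, to the endo ortho path. Its transition state shows lengths of 2.00 Å for C2-C9 and 2.64 Å for C1-C3 at the transition state of the endo ortho path. C2-C9 has covered 49% of the way to its product bond order, and C1-C3 has covered 19% of the way to its product bond order. This path comes to a barrier of 15.9 kcal/mol in electronic energy above the separated molecules at ωB97M-V/def2-TZVP//B3LYP-D3(BJ)/def2-SVP in the gas phase on the endo ortho path.

Let us move to the meta pairing, where C2 meets C3 and C1 meets C9. The exo meta path has lengths of 2.46 Å for C2-C3 and 2.08 Å for C1-C9 at the transition state of the exo meta path. C2-C3 has covered 25% of the way to its product bond order, and C1-C9 has covered 43% of the way to its product bond order. In the calculation this path shows a barrier of 17.6 kcal/mol in electronic energy above the separated molecules at ωB97M-V/def2-TZVP//B3LYP-D3(BJ)/def2-SVP in the gas phase on the exo meta path.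

That leaves the endo meta path, with lengths of 2.48 Å for C2-C3 and 2.07 Å for C1-C9 at the transition state of the endo meta path. C2-C3 has covered 25% of the way to its product bond order, and C1-C9 has covered 44% of the way to its product bond order. Its computed value is a barrier of 17.0 kcal/mol in electronic energy above the separated molecules at ωB97M-V/def2-TZVP//B3LYP-D3(BJ)/def2-SVP in the gas phase on the endo meta path.

Now we set the barriers side by side, beginning with the two ortho paths. The barrier in electronic energy above the separated molecules at ωB97M-V/def2-TZVP//B3LYP-D3(BJ)/def2-SVP in the gas phase of the exo ortho path and that of the endo ortho path lie 0.5 kcal/mol apart, which counts as about the same. The endo ortho path and the exo ortho path lie too close to name a winner. Next we look across the two pairings. The barrier in electronic energy above the separated molecules at ωB97M-V/def2-TZVP//B3LYP-D3(BJ)/def2-SVP in the gas phase on the exo meta path, 17.6 kcal/mol, is higher than that on the endo ortho path, 15.9 kcal/mol. The barrier in electronic energy above the separated molecules at ωB97M-V/def2-TZVP//B3LYP-D3(BJ)/def2-SVP in the gas phase on the exo ortho path, 16.4 kcal/mol, and that on the endo meta path, 17.0 kcal/mol, are about the same. Over all four paths the calculation has a range of 1.7 kcal/mol between the lowest and the highest value of the barrier in electronic energy above the separated molecules at ωB97M-V/def2-TZVP//B3LYP-D3(BJ)/def2-SVP in the gas phase in the series.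

What sets the transition states apart? Which of the two new bonds has come further on each path? For the ortho pairing, at the transition state of the exo ortho path, C2-C9 is further along than C1-C3, and at the transition state of the endo ortho path, C2-C9 is further along than C1-C3. For the meta pairing, at the transition state of the exo meta path, C1-C9 is further along than C2-C3, and at the transition state of the endo meta path, C2-C3 is less advanced than C1-C9.

Where on the way from the two molecules to the ring do these structures stand? The transition state is early in all four paths.

And what do we find at the far side, with the rings closed? We read the four products together: in rising order of the reaction energy in electronic energy between the separate, relaxed molecules of the two sides at ωB97M-V/def2-TZVP//B3LYP-D3(BJ)/def2-SVP in the gas phase: the exo meta path, -50.7 kcal/mol, and the endo ortho path, -50.4 kcal/mol, and the endo meta path, -50.1 kcal/mol, about the same; the exo ortho path, -48.9 kcal/mol.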